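In `COC[C@:7]1(C)[CH2:9][O:1][O:2][O:6]1` the ring carbon C7 bears a methyl group and a methoxymethyl group, and its ring neighbour C9 bears two hydrogens. The step is `COC[C@@:7]1(C)[O:6][O:2][O:1][CH2:9]1>>[O:1]=[CH2:9].COC/[C:7](C)=[O+:6]\[O-:2]`. The step drawn here, read from left to right, is a cycloreversion of a primary ozonide to a carbonyl oxide and a carbonyl compound.

The reactant is a five-membered ring of two carbon atoms and three oxygen atoms in a row. Its atoms run C7, O6, O2, O1, C9 and back to C7; every ring bond is a single bond, and the molecule has no formal charge. C7 carries four different substituents, namely O6, C9, the methyl group and the methoxymethyl group, and the drawing gives it a defined configuration. The methoxymethyl group is attached through its methylene carbon, which places the ether oxygen one carbon away from C7. Neither the methyl group nor the methoxymethyl group has a bond that changes.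

Two ring bonds break: C7-C9, the one carbon-carbon bond of the ring, and O2-O1, which links the middle oxygen to the oxygen on C9. The ring atoms part into two fragments, C9 with O1 and C7 with O6 and O2. No bond forms between atoms that were apart in the reactant. C7-O6 rises to a double bond, and O1-C9 rises to a double bond.

One product is formaldehyde, `[CH2:9]=[O:1]`, whose carbon C9 keeps its two hydrogens. The other is the carbonyl oxide `COC/[C:7](C)=[O+:6]\[O-:2]`. Its carbon C7 still bears the methyl and methoxymethyl groups and is no longer a stereocentre, O6 bears a formal positive charge, and the terminal O2 bears a formal negative charge.

Counted from the reactant at its lowest located minimum; in this class one molecule passes through the saddle point; all at B3LYP-D3(BJ)/def2-SVP in the gas phase, the geometries and harmonic frequencies too. The energy that vibrations keep at absolute zero, the zero-point energy, differs between starting point and saddle point: that difference is added. The barrier goes from 15.5 kcal/mol in electronic energy to 13.4 kcal/mol with zero-point energy: by -2.1 kcal/mol. Four in five of 32 counted reactions of the class show a correction from -2.3 kcal/mol to -1.8 kcal/mol, median -2.0 kcal/mol. Among these reactions a correction of -2.0 kcal/mol brought the electronic barrier to the one with zero-point energy, within a margin of 0.3 kcal/mol, in at least four cases in five. For this reaction the median correction gives 13.5 kcal/mol, the computed barrier 13.4 kcal/mol: a gap of 0.1 kcal/mol, inside the margin.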